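`CCC(=O)[N-:6][N+:4](C)=[CH2:9].CC(=O)O[CH:2]=[CH2:1]>>CCC(=O)[N:6]1[N:4](C)[CH2:9][CH2:1][C@H:2]1OC(C)=O`

`CCC(=O)[N-:6][N+:4](C)=[CH2:9].COC(=O)[CH:2]=[CH2:1]>>CCC(=O)[N:6]1[N:4](C)[CH2:9][CH2:1][C@H:2]1C(=O)OC`

Read from left to right, both reactions drawn here are of one class: each is a 1,3-dipolar cycloaddition of an azomethine imine to an alkene.

The single change between the two drawings stands on C2 of the alkene: the acetoxy member has an acetoxy group there, joined through its oxygen, and the methoxycarbonyl member has a methoxycarbonyl group, joined through its carbonyl carbon. The alkene is vinyl acetate in the acetoxy member, `[CH2:1]=[CH:2]OC(C)=O`, and methyl acrylate in the methoxycarbonyl member, `[CH2:1]=[CH:2]C(=O)OC`. C1 is an unsubstituted methylene end in each. Both members share the dipole `[CH2:9]=[N+:4](C)[N-:6]C(=O)CC`, a chain of three atoms: C9, N4 and N6. C9 is a methylene carbon double-bonded to N4; N4 carries a methyl group and the positive charge; N6 carries the negative charge and a propanoyl group. In both reactions two bonds form: C9-C1 joins the methylene end of the dipole to the methylene end of the alkene, and N6-C2 joins the negatively charged nitrogen to the substituted alkene carbon. N6-C2 thereby ends at the very atom that bears the changed group. No bond breaks. C9-N4 drops to a single bond, and C1-C2 drops to a single bond. Each product holds a saturated five-membered ring, a pyrazolidine. Its two adjacent ring nitrogens bear the propanoyl and methyl groups.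

Every barrier below is an electronic energy in the gas phase; a barrier means, for both members, the height above the separated molecules; at 1.0 kcal/mol or less a gap counts as too close to call; the geometries come from B3LYP-D3(BJ)/def2-SVP for both levels. Each member's transition state is the endo one; the exo paths are not compared here. At M06-2X/def2-TZVP the calculation gives 14.7 kcal/mol for the acetoxy member and 8.4 kcal/mol for the methoxycarbonyl member; between the two lies a gap of 6.3 kcal/mol, the methoxycarbonyl member being the lower. The barriers at ωB97M-V/def2-TZVP are 14.2 kcal/mol for the acetoxy member and 7.7 kcal/mol for the methoxycarbonyl member; the methoxycarbonyl member's is the lower by 6.5 kcal/mol. The change from M06-2X/def2-TZVP to ωB97M-V/def2-TZVP moves the acetoxy member's barrier by -0.5 kcal/mol and the methoxycarbonyl member's by -0.7 kcal/mol; with its sign, as the methoxycarbonyl member's barrier less the acetoxy member's, the gap reads -6.3 kcal/mol and then -6.5 kcal/mol: a move of 0.2 kcal/mol. Taking the counted pairs of the class together, 242 pairs of 267 reactions, the median size of a barrier's move is 0.7 kcal/mol, that of a gap's move 0.2 kcal/mol; 0.4 kcal/mol or less is the move of eight gaps in ten; of the 189 pairs with a called gap at M06-2X/def2-TZVP the order is the same at ωB97M-V/def2-TZVP for 182, the other way round for none and too close to call for 7; this pair is among those counted. Where a further pair of the class comes in, the gap at ωB97M-V/def2-TZVP is usually found within 0.4 kcal/mol of the gap at M06-2X/def2-TZVP; the barriers themselves move at least twice as far: 0.7 kcal/mol in the median against 0.2 kcal/mol; these numbers leave aside how near either level comes to the truth. The gap of this pair moves by 0.2 kcal/mol, which lies within the 0.4 kcal/mol that covers eight cases of ten; the methoxycarbonyl member has the lower barrier at M06-2X/def2-TZVP and at ωB97M-V/def2-TZVP alike: the order holds.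

How often such an estimate holds was counted on some computed cases of the class; for further cases it may hold less often.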